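I look at the drawings and nothing else. The azide is `COC(=O)[N:6]=[N+:7]=[N-:9]`. The ester group sits on N6, N7 is the middle nitrogen, and N9 is the bare terminal nitrogen. The alkene is `COC(OC)[C:4](C)=[CH2:2]`. C2 is a plain methylene end. C4 carries a methyl group and the dimethyl acetal carbon. That is all the substitution I find at the reacting atoms.

I see a fork. The two ends of the azide must meet the two ends of the alkene, and there are two ways to do it. On the substituted carbon at terminal nitrogen path, N6-C2 forms and N9-C4 forms, and I get `COC(=O)[N:6]1[CH2:2][C@:4](C)(C(OC)OC)[N:9]=[N:7]1`. On the substituted carbon at substituted nitrogen path, N6-C4 forms and N9-C2 forms, and I get `COC(=O)[N:6]1[N:7]=[N:9][CH2:2][C@@:4]1(C)C(OC)OC`. Each product holds a five-membered ring. Two bonds form on each path. On each path C2-C4 drops to a single bond and N6-N7 drops to a single bond.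

Which pairing should have the lower barrier? The forecaster reasoned that the ester group would make the azide the electron-poor partner. It reasoned that the methyl and acetal groups would make the alkene the electron-rich partner. The forecaster thought that the alkene's occupied orbital would have its larger coefficient on C2. It thought that the azide's empty orbital would have its larger coefficient on N9. The forecaster expected that matching large with large would join N9 to C2 and N6 to C4. It argued that repulsion between the ester group and the groups on C4 would develop mainly in the product. The forecaster judged that this repulsion should only trim the preference. The forecaster expected that the substituted carbon at substituted nitrogen path would have the lower barrier, and it guessed a size for the gap.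

Now for the energies: what follows is electronic energy at ωB97M-V/def2-TZVP on geometries from B3LYP-D3(BJ)/def2-SVP in the gas phase, with each barrier counted from the separated molecules, wherever nothing else is named. The blind forecast that the substituted carbon at substituted nitrogen path would have the lower barrier holds: the barrier in electronic energy above the separated molecules at ωB97M-V/def2-TZVP//B3LYP-D3(BJ)/def2-SVP in the gas phase on the substituted carbon at substituted nitrogen path, 18.2 kcal/mol, is lower than that on the substituted carbon at terminal nitrogen path, 19.6 kcal/mol. On the size of the separation, the blind forecast of 2.5 kcal/mol for the gap by which the substituted carbon at substituted nitrogen path would lie below the other, both barriers taken in electronic energy above the separated molecules at ωB97M-V/def2-TZVP//B3LYP-D3(BJ)/def2-SVP in the gas phase, came out 1.1 kcal/mol too large, which counts as a hit.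

I fix the gap in my notes. The barrier in electronic energy above the separated molecules at ωB97M-V/def2-TZVP//B3LYP-D3(BJ)/def2-SVP in the gas phase of the substituted carbon at substituted nitrogen path lies 1.4 kcal/mol below that of the substituted carbon at terminal nitrogen path. The substituted carbon at substituted nitrogen path is favoured over the substituted carbon at terminal nitrogen path, of the paths computed.

On to the two transition states, one path at a time. At each of them the reacting atoms form a ring of five atoms: N6, N7, N9, C4 and C2. For how far a bond has come, by bond order is meant the Wiberg bond order in the IAO basis, at B3LYP-D3(BJ)/def2-SVP.

I take the substituted carbon at terminal nitrogen path now, and I watch its two new bonds. N6-C2 at the transition state of the substituted carbon at terminal nitrogen path, 2.17 Å, and N9-C4, 2.18 Å, are about the same. How far have they come? N6-C2 has made 31% of its change in bond order at the transition state of the substituted carbon at terminal nitrogen path, and N9-C4 has made 34% of its change in bond order.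

Now I turn to the substituted carbon at substituted nitrogen path and ask the same two things. N9-C2 at the transition state of the substituted carbon at substituted nitrogen path, 2.10 Å, is shorter than N6-C4, 2.23 Å. How far have these two come? N6-C4 has made 28% of its change in bond order at the transition state of the substituted carbon at substituted nitrogen path, and N9-C2 has made 39% of its change in bond order. The transition state is early in both paths.

I leave the saddle points and go on to the two products. The reaction energy in electronic energy between the separate, relaxed molecules of the two sides at ωB97M-V/def2-TZVP//B3LYP-D3(BJ)/def2-SVP in the gas phase on the substituted carbon at terminal nitrogen path, -32.8 kcal/mol, is higher than that on the substituted carbon at substituted nitrogen path, -33.9 kcal/mol.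

One last comparison remains, at the level of the geometries. The barrier in electronic energy above the separated molecules at B3LYP-D3(BJ)/def2-SVP in the gas phase on the substituted carbon at substituted nitrogen path, 10.4 kcal/mol, is lower than that on the substituted carbon at terminal nitrogen path, 12.4 kcal/mol.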